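Which bonds have to change in `CC[S+:1]([CH2:6][CH3:4])[CH-:2]c1cccnc1>>[CH2:4]=[CH2:6].CC[S:1][CH2:2]c1cccnc1`? H4-C2 has to form, while H4-C4 and C6-S1 have to break. C4-C6 rises to a double bond in the drawn product. The step drawn here, read from left to right, is an alpha',beta elimination of a free sulfonium ylide over five centres, the ylide carbon taking the beta hydrogen, giving an alkene and a sulfide.

What can the drawing alone tell us? S1 carries the positive charge and C2, its neighbour, the negative one. C2 also bears a six-membered ring with one nitrogen atom. S1 holds two ethyl groups: one leaves as the alkene, and the other stays on sulfur in the sulfide. H4 starts on C4, the methyl end of the departing group, and ends on C2.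

The drawing leaves three questions open. How high is the saddle point? What does that height become at another level? What energy separates the two sides of the equation? A sceptic accepts no answer until its level is known. The saddle point and the minima on both sides were optimised at B3LYP-D3(BJ)/def2-SVP, and every other level here is a single point on those optimised structures. To fix the terms of every energy: here the level is B3LYP-D3(BJ)/def2-SVP in the gas phase, energies are told in electronic energy and a barrier is measured from the reactant at its lowest located minimum, save where something else is named.

So what must the ylide pay to reach the saddle point? The calculation finds a barrier of 13.9 kcal/mol above the reactant at its lowest located minimum, in electronic energy at B3LYP-D3(BJ)/def2-SVP in the gas phase. Does a change of basis set give another number? A single point with that change yields a barrier of 14.6 kcal/mol above the reactant at its lowest located minimum, in electronic energy at B3LYP-D3(BJ)/6-31G(d)//B3LYP-D3(BJ)/def2-SVP in the gas phase. And a change to a second density functional, keeping the basis set? That single point yields a barrier of 16.3 kcal/mol above the reactant at its lowest located minimum, in electronic energy at PBE0-D3(BJ)/def2-SVP//B3LYP-D3(BJ)/def2-SVP in the gas phase.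

Now the two ends of the step. The starting figure is a reaction energy of -19.3 kcal/mol between the separate, relaxed molecules of the two sides, in electronic energy at B3LYP-D3(BJ)/def2-SVP in the gas phase. With the change of basis set comes a reaction energy of -21.4 kcal/mol between the separate, relaxed molecules of the two sides, in electronic energy at B3LYP-D3(BJ)/6-31G(d)//B3LYP-D3(BJ)/def2-SVP in the gas phase. With the change of density functional comes a reaction energy of -14.2 kcal/mol between the separate, relaxed molecules of the two sides, in electronic energy at PBE0-D3(BJ)/def2-SVP//B3LYP-D3(BJ)/def2-SVP in the gas phase.

What remains is to state each difference in barrier from the level of the optimised structures, taking the levels in the same order. For the basis set, in electronic energy in the gas phase, the change from B3LYP-D3(BJ)/def2-SVP to B3LYP-D3(BJ)/6-31G(d)//B3LYP-D3(BJ)/def2-SVP moves the barrier, counted from the reactant at its lowest located minimum, by 0.7 kcal/mol: the two values count as about the same. For the density functional, in electronic energy in the gas phase, the change from B3LYP-D3(BJ)/def2-SVP to PBE0-D3(BJ)/def2-SVP//B3LYP-D3(BJ)/def2-SVP raises the barrier, counted from the reactant at its lowest located minimum, by 2.4 kcal/mol.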